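Notes to self on what "the barrier" means for this ketene plus cyclobutene step, `C[C:7](C)=[C:9]=O.C1C[CH:3]=[CH:8]1>>C[C:7]1(C)[C:9](=O)[C@H:8]2CC[C@@H:3]12`.

Start from the drawings. In `C[C:7](C)=[C:9]=O`, C7 carries two methyl groups and is double-bonded to C9, and C9 is also double-bonded to oxygen. In `C1C[CH:3]=[CH:8]1`, C3 and C8 are the two alkene carbons of a four-membered ring, each with one hydrogen and one ring methylene next to it. In the same step C7-C3 forms and C9-C8 forms. C7-C9 drops to a single bond, and C8-C3 drops to a single bond. The product `CC1(C)C(=O)[C@H]2CC[C@H]21` is a cyclobutanone fused to the old four-membered ring, with the two methyl groups on a quaternary carbon.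

The forecaster reasoned that the methyl groups would raise the filled orbital of the ketene and speed the addition. It reasoned that the small-ring alkene should be a good partner for the ketene, though no exceptional one. From the usual height of gas-phase additions of this type, the forecaster expected methyl substitution and the alkene's ring to take a little off. For the reaction energy the forecaster argued that trading two pi bonds for two sigma bonds should release a lot of energy. The forecaster thought that two fused small rings and a packed quaternary centre would temper that release.

Convention before any energy: unless something else is named, an energy here is an electronic energy at ωB97M-V/def2-TZVP on geometries from B3LYP-D3(BJ)/def2-SVP in the gas phase, and a barrier is counted from the separated molecules.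

In that convention the calculation finds a barrier in electronic energy above the separated molecules at ωB97M-V/def2-TZVP//B3LYP-D3(BJ)/def2-SVP in the gas phase that comes to 31.0 kcal/mol. On the height of the climb, the blind forecast of 22.0 kcal/mol for the barrier in electronic energy above the separated molecules at ωB97M-V/def2-TZVP//B3LYP-D3(BJ)/def2-SVP in the gas phase was 9.0 kcal/mol too low. The two sides of the equation are separated by a -34.1 kcal/mol reaction energy in electronic energy between the separate, relaxed molecules of the two sides at ωB97M-V/def2-TZVP//B3LYP-D3(BJ)/def2-SVP in the gas phase. The blind forecast of -28.0 kcal/mol for the reaction energy in electronic energy between the separate, relaxed molecules of the two sides at ωB97M-V/def2-TZVP//B3LYP-D3(BJ)/def2-SVP in the gas phase was 6.1 kcal/mol too high.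

Now keep the saddle point and swap the level. Side by side: on the geometries optimised at B3LYP-D3(BJ)/def2-SVP, the saddle point's and those of the minima on both sides, the barrier in electronic energy above the separated molecules in the gas phase comes to 26.0 kcal/mol at B3LYP-D3(BJ)/def2-SVP, 23.2 kcal/mol at PBE0-D3(BJ)/def2-SVP, 29.4 kcal/mol at ωB97X-D/6-311+G(d,p), 28.9 kcal/mol at ωB97X-D/def2-SVP and 31.0 kcal/mol at ωB97M-V/def2-TZVP. Against the geometry's own level the shifts go like this. Going from B3LYP-D3(BJ)/def2-SVP to PBE0-D3(BJ)/def2-SVP//B3LYP-D3(BJ)/def2-SVP, in electronic energy in the gas phase, lowers the barrier, counted from the separated molecules, by 2.8 kcal/mol. Going from B3LYP-D3(BJ)/def2-SVP to ωB97X-D/def2-SVP//B3LYP-D3(BJ)/def2-SVP, in electronic energy in the gas phase, raises the barrier, counted from the separated molecules, by 2.9 kcal/mol. With the other basis on that functional, going from B3LYP-D3(BJ)/def2-SVP to ωB97X-D/6-311+G(d,p)//B3LYP-D3(BJ)/def2-SVP, in electronic energy in the gas phase, raises the barrier, counted from the separated molecules, by 3.3 kcal/mol.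

Finally the medium, again on the same structures. Going from the gas phase to a conductor-like polarizable continuum model of toluene at B3LYP-D3(BJ)/def2-SVP, in electronic energy, lowers the barrier, counted from the separated molecules, by 1.9 kcal/mol. For acetonitrile, going from the gas phase to a conductor-like polarizable continuum model of acetonitrile at B3LYP-D3(BJ)/def2-SVP, in electronic energy, lowers the barrier, counted from the separated molecules, by 3.8 kcal/mol. With the second acetonitrile model, going from the gas phase to the SMD (solvation model based on density) continuum model of acetonitrile at B3LYP-D3(BJ)/def2-SVP, in electronic energy, lowers the barrier, counted from the separated molecules, by 3.3 kcal/mol.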